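Seeing the four-membered ring of `C=[C:9]1[C:7](=O)[O:8][CH2:1]1`, the forecaster thought of a ring that splits into two pieces in a single event. The drawn structures say what has to change. The ring is made of C1, O8, C7 and C9. C7-C9 breaks and C1-O8 breaks. C7-O8 rises to a double bond, and C1-C9 rises to a double bond as well. The products are `C=C=C` and `O=C=O`, and the reacting atoms form a ring of four atoms at the transition state.

The forecaster reasoned that the carbon-oxygen bond of the ring is the weaker and more easily polarised of the two breaking bonds. It expected that stretching this bond would put negative charge on the oxygen, where the neighbouring carbonyl group should steady it, and positive charge on the methylene carbon. The forecaster therefore guessed that the carbon-oxygen distance would be the more stretched of the two at the saddle point. The carbon-carbon bond was expected to be held back, since the forecaster judged the change of a ring carbon with an outside double bond into the middle carbon of a cumulated diene to be geometrically demanding. The forecaster assumed that the outside methylene group would give neither breaking bond any help. For the barrier, the forecaster argued that a gas-phase splitting with much electronic reshuffling and no catalyst should cost a great deal. For the look of the saddle point, the forecaster pictured both bonds stretched but the ring still partly closed, and it reasoned that the new double bonds would be only partly made, so it guessed a central transition state.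

Now the geometry. The calculation gives C7-C9 at 1.79 Å and C1-O8 at 2.17 Å at the transition state. To ask how much bonding remains, a definition is needed: the bond orders are of Wiberg's kind, in the IAO basis and the charges are IAO charges, at B3LYP-D3(BJ)/def2-SVP on the data set's geometries. The calculation then gives C7-C9 with a bond order of 0.52 at the transition state and C1-O8 with a bond order of 0.22. The two bonds that turn into double bonds appear as C1-C9 with a bond order of 1.33 and C7-O8 with a bond order of 1.49. On how far each breaking bond has come: C7-C9 has made 48% of its change in bond order, and C1-O8 has made 76% of its change in bond order. As an average, the two breaking bonds have made 62% of their change in bond order on average. The charges at the two ends of the carbon-oxygen bond come out as O8 with a charge of -0.50 e and C1 with a charge of -0.05 e.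

What remains is the height of the saddle point, and for that a convention: unless something else is named, an energy here is an electronic energy at B3LYP-D3/TZVP in the gas phase, and a barrier is counted from the reactant as the data set optimised it on its own. The energies are the RGD1 data set's own, at B3LYP-D3/TZVP; the set assigned the saddle point to this reaction with a trained classifier and reports no path followed from it at a DFT level; bond orders and charges are ours, at B3LYP-D3(BJ)/def2-SVP on the data set's geometries. The calculation gives a 45.7 kcal/mol barrier in electronic energy at B3LYP-D3/TZVP in the gas phase (above the reactant as the data set optimised it on its own). For the whole step it gives a reaction energy of -9.5 kcal/mol in electronic energy at B3LYP-D3/TZVP in the gas phase (between the molecules of the two sides, each as the data set optimised it on its own). The way back, putting the two products into the ring again, has a reverse barrier of 55.2 kcal/mol in electronic energy at B3LYP-D3/TZVP in the gas phase (above the separate products, each as the data set optimised it on its own).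

Guess by guess, then. On the carbon-carbon distance: the blind forecast of 1.92 Å for C7-C9 at the transition state came out 0.13 Å too long, which counts as a hit. On the carbon-oxygen distance: the forecast of 2.05 Å for C1-O8 came out 0.12 Å too short, which counts as a hit. On the barrier: the blind forecast of 44.0 kcal/mol for the barrier in electronic energy at B3LYP-D3/TZVP in the gas phase (above the reactant as the data set optimised it on its own) came out 1.7 kcal/mol too low, which counts as a hit. On where the saddle point stands between the two sides: the blind forecast that the transition state would be central does not hold: this is a late transition state.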